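In `C[C:8](=[O:3])[N-:5][N+:7]#[C:2]c1ccccc1Cl>>C[c:8]1[o:3][c:2](-c2ccccc2Cl)[n:7][n:5]1` the one bond to be made is C2-O3, and the drawing shows no bond broken outright: the other changes are changes of bond order, at N5-C8, C2-N7 and C8-O3.

The step drawn here, read from left to right, is a ring closure of an N-acyl nitrile imine to a 1,3,4-oxadiazole.

What is the starting molecule? It is one open chain with a net charge of zero. At one end, C8 carries a methyl group and is joined to O3 by a double bond, so this end is an acetyl group. C8 is also joined to N5, which bears a formal negative charge. N5 is joined to N7, which bears a formal positive charge, and N7 is tied to C2 by a triple bond. At the other end, C2 carries a benzene ring with a chlorine atom on the ring carbon next to the one joined to C2.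

Which atoms have to meet? O3 and C2 stand at the two ends of a row of five atoms: O3, C8, N5, N7, C2. O3 is bonded to C8 alone, and C2 has two neighbours, N7 and the benzene ring.

What is new in the product? C2-O3 forms and closes a ring of five atoms, neutral as drawn, with the formal charges on N5 and N7 gone. C8-O3 drops to a single bond, and O3 now links two carbons. N5-C8 rises to a double bond. C2-N7 goes from a triple to a double bond.

Which parts stay as drawn? The bond between the two nitrogens is single on both sides. C8 keeps its methyl group, and C2 keeps its chlorinated benzene ring.

Counted from the reactant at its lowest located minimum; in this class one molecule passes through the saddle point; all at B3LYP-D3(BJ)/def2-SVP, geometries and harmonic frequencies too, as an ideal gas at 298.15 K and 1 atm.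

The Gibbs free energy of activation is the electronic barrier plus the changes in zero-point energy and thermal enthalpy, plus the entropy term, which is minus the temperature times the change in entropy.

The barrier goes from 6.6 kcal/mol in electronic energy to 7.9 kcal/mol in free energy: by +1.3 kcal/mol.

By itself the entropy term is +2.3 kcal/mol: on one molecule's way to the saddle point, translation and nearly all rotation stay as they were.

In the 97 reactions counted for this class the median correction is +0.8 kcal/mol, four in five from +0.4 kcal/mol to +1.4 kcal/mol; here it lies inside that range.

For a further reaction of the class: its electronic barrier plus 0.8 kcal/mol, margin 0.6 kcal/mol: enough in at least four of five counted reactions.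

Here: 7.4 kcal/mol by the sum, 7.9 kcal/mol by the calculation: 0.5 kcal/mol apart, inside the margin.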